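`[CH2:5]=[NH+:6][CH2-:4].CN(C)[CH:3]=[CH2:8]`

On the alkene, the dimethylamino group sits on C3 and C8 is a bare methylene end; on the ylide, N6 stands in the middle with one hydrogen and the positive charge, between the methylene carbon C5 and the carbon C4, which bears the negative charge: `[CH2:5]=[NH+:6][CH2-:4].CN(C)[CH:3]=[CH2:8]>>CN(C)[C@@H:3]1[CH2:4][NH:6][CH2:5][CH2:8]1`. The step drawn here, read from left to right, is a 1,3-dipolar cycloaddition of an azomethine ylide to an alkene. Two bonds form: C5-C8 joins the two methylene ends, and C4-C3 joins the negatively charged carbon to the carbon bearing the dimethylamino group. C5-N6 drops to a single bond, and C8-C3 drops to a single bond. The product is a neutral five-membered ring holding N6 and four carbons, and C3 is a stereocentre, drawn as one enantiomer. Every barrier here is an electronic energy at B3LYP-D3(BJ)/def2-SVP; as its zero a barrier has the separated molecules; the geometries are those optimised in the gas phase, and a solvent model enters by single-point energies on them. This step's barrier is 4.2 kcal/mol in the gas phase and 6.3 kcal/mol in a conductor-like polarizable continuum model of toluene; that makes a shift of +2.1 kcal/mol. With 112 steps of this class counted, eight of ten shifts lie from +1.0 kcal/mol to +1.9 kcal/mol, around a median of +1.3 kcal/mol; this step is one of the counted; it lies above that span. When a further step of the class is taken up, add 1.3 kcal/mol to the value in the gas phase, and the result estimates that step's barrier in the conductor-like model of toluene, in most cases within 0.6 kcal/mol, the span's greatest distance from the median; such a margin leaves the continuum model's own error aside. Carried out on this step, the rule gives 4.2 kcal/mol plus 1.3 kcal/mol, that is 5.5 kcal/mol; the calculation in the conductor-like model of toluene gives 6.3 kcal/mol, so that 0.8 kcal/mol lies between the two, outside the margin; with nothing added the gap would be 2.1 kcal/mol.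

How often such an estimate holds was counted on some computed cases of the class; for further cases it may hold less often.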